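`C[Si](C)(C)C[C@H:9]([CH:1]=[CH2:7])[O:2][C:6]#[N:5]`

Read as drawn, the reactant carries a trimethylsilylmethyl group on C9, and C9 also bears the oxygen O2 and the vinyl carbon C1: `C[Si](C)(C)C[C@H:9]([CH:1]=[CH2:7])[O:2][C:6]#[N:5]>>C[Si](C)(C)C/[CH:9]=[CH:1]\[CH2:7][N:5]=[C:6]=[O:2]`.

The step drawn here, read from left to right, is a [3,3]-sigmatropic rearrangement of an allylic cyanate or thiocyanate to an isocyanate or isothiocyanate.

What exactly surrounds each reacting atom in the reactant? C9 is a stereocentre with one hydrogen, O2, C1 and the methylene group that leads to a silicon atom with three methyl groups. C1 bears one hydrogen and is joined by a double bond to C7, the terminal methylene carbon. O2 carries the cyano group: C6 is bound to O2 by a single bond and to N5 by a triple bond. N5 has no other partner.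

Which bonds between atoms are lost and made? One bond breaks and one forms. O2-C9 breaks, and N5-C7 forms as a new bond. The reacting atoms are C9, C1, C7, N5, C6 and O2, and at the saddle point they form a ring of six atoms.

What happens to the multiple bonds? C1-C7 drops to a single bond, and C9-C1 rises to a double bond. C6-O2 rises to a double bond. N5-C6, drawn as a triple bond in the reactant, is drawn as a double bond in the product.

What is new in the product? C7 is now a methylene carbon that links C1 to the isocyanate nitrogen N5. C9 bears one hydrogen and the trimethylsilylmethyl group, and it is a stereocentre no more. The new double bond between C9 and C1 is drawn cis.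

In this class one molecule passes through the saddle point; level, geometries and harmonic frequencies: B3LYP-D3(BJ)/def2-SVP, gas phase; both barriers count from the reactant at its lowest located minimum.

The energy that vibrations keep at absolute zero, the zero-point energy, differs between starting point and saddle point: that difference is added.

11.9 kcal/mol in electronic energy, 11.2 kcal/mol with zero-point energy: a correction of -0.7 kcal/mol.

Over 168 counted reactions of the class: a median of -0.9 kcal/mol, -1.4 kcal/mol to -0.6 kcal/mol for four in five.

Taking 0.9 kcal/mol off the electronic barrier of each of these reactions gave the one with zero-point energy to within 0.5 kcal/mol in at least four cases in five: the margin to keep.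

For this reaction the median correction gives 11.0 kcal/mol, the computed barrier 11.2 kcal/mol: a gap of 0.2 kcal/mol, inside the margin.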